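`[CH2:1]([C:2](=[O:7])[NH:5][c:4]1c[nH]c(/C=C2\C(Nc3c2cc(F)cc3)=O)[c:3]1C)NC1CCCC1`

The oxindole with its fluorine, the alkene bridge to the pyrrole, the methyl on C3 and the cyclopentylamino group on C1 stay the same on both sides of this step, and one drawing serves for both ends: `[CH2:1]([C:2](=[O:7])[NH:5][c:4]1c[nH]c(/C=C2\C(Nc3c2cc(F)cc3)=O)[c:3]1C)NC1CCCC1`.

No bond forms or breaks: this is a rotation around the carbon-nitrogen bond in an N-aryl amide.

The link that turns is C2-N5, the bond joining the side-chain carbonyl to the pyrrole's nitrogen substituent. On the nitrogen sit the ring carbon C4 and the hydrogen H5. On the carbonyl carbon sit O7 and the methylene C1, which carries the secondary amine and its cyclopentyl ring. The pyrrole hangs off N5 with the methyl-bearing C3 on one flank and a ring carbon with its hydrogen on the other, and the oxindole lies further along the ring, beyond the alkene bridge. The lactam inside the oxindole is a second amide, held in its ring and away from this motion.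

The neural network potential OrbMol v2 produced both geometries and energies.

The drawing leaves several matters open. Which group on N5 faces O7 at each end of the turn, and where do both groups go halfway? Does the nitrogen keep its three bonds in one plane at the top, or does it fold? What happens to C2-N5 itself, and to the bonds on the carbonyl carbon? How does the pyrrole ring sit against the amide along the way? What does the whole turn cost?

C4 and H5 trade places: C4 is on the side of O7 at the outset, H5 at the finish. The torsion angle O7-C2-N5-H5 is about 180° at the outset, 64° at the top and about -5° at the finish. The dihedral angle O7-C2-N5-C4 goes from about 0° at the outset to -59° at the top and to about -175° at the finish. At the top both groups on N5 lean toward O7, one on each face of the carbonyl plane.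

Now the nitrogen and the bonds around the carbonyl carbon.

C2-N5 is 1.36 Å at the outset, 1.45 Å at the top and 1.37 Å at the finish. The total of the bond angles around N5 is 360° at the outset, about 330° at the top and 359° at the finish. C2-O7 moves from 1.21 Å through 1.20 Å at the top to 1.22 Å. C2-C1 runs from 1.53 Å at the outset to 1.51 Å at the top and to 1.53 Å at the finish.

The pyrrole ring, carried on N5 throughout, has its own angle to report. At the outset the tilt about C4-N5, counted from flat, is about 60°, at the top about 85°, at the finish about 75°.

The potential imitates ωB97M-V/def2-TZVPD.

That leaves the energy of the turn, with the same atoms at either end.

Gas-phase electronic energy is meant, measured from the first minimum.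

The path from one end to the other crosses a saddle point 16.8 kcal/mol above the start.

A single initial conformer stands behind the barrier.

End minus start comes to 0.4 kcal/mol, and the two count as level.

Just one of the two ways over the top was followed.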